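`C[SiH:1](C)[C:3](c1ccc(Cl)cc1)=[O:9]`

Which bonds have to be made and broken among Si1, C3 and O9 in `C[SiH:1](C)[C:3](c1ccc(Cl)cc1)=[O:9]>>C[SiH:1](C)[O:9][C:3]c1ccc(Cl)cc1`? Si1-O9 has to be made and Si1-C3 has to be broken. The step drawn here, read from left to right, is a 1,2-shift of silicon from carbon to oxygen in an acylsilane.

What does the reactant carry at these atoms? C3 is a carbonyl carbon, double-bonded to O9, and it bears Si1 on one side and a benzene ring on the other. That ring has a chlorine at the position para to C3. Si1 bears two methyl groups and one hydrogen, and its fourth bond is the one to C3.

What is new in the product? Si1 now bears O9 where it bore C3, and O9 stands between Si1 and C3. C3-O9 drops to a single bond. C3 has two bonds as drawn, one to O9 and one to the ring, and carries no hydrogen: it is a carbene carbon. Reactant and product are isomers.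

Gas phase, electronic energies, barriers from the reactant at its lowest located minimum; the geometries come from B3LYP-D3(BJ)/def2-SVP. 36.0 kcal/mol at B3LYP-D3(BJ)/def2-SVP, 32.3 kcal/mol at B3LYP-D3(BJ)/def2-TZVP: this step's barrier moves by -3.7 kcal/mol between the two. That move has a median of -3.6 kcal/mol in its class (87 steps computed alike) and runs from -4.1 kcal/mol to -3.2 kcal/mol in eight of ten: this step lies inside that span. What carries over to a next step computed alike is the barrier at B3LYP-D3(BJ)/def2-SVP plus the class's median, with an allowance of 0.5 kcal/mol, as an estimate of the barrier at B3LYP-D3(BJ)/def2-TZVP: the sum lay that near in eight of ten or more of the steps counted. Left as it stands, this step's 36.0 kcal/mol at B3LYP-D3(BJ)/def2-SVP lies 3.7 kcal/mol from its barrier at B3LYP-D3(BJ)/def2-TZVP; once the median is added the distance is 0.1 kcal/mol (the sum: 32.4 kcal/mol): within the allowance. This step is itself among the 87 steps counted.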